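Let us begin with what the forecaster has in front of it: the structures, the list of bonds that change, the level and the medium, and no number from the calculation. On the board we have `C=[C:8]1C[CH:1]=[CH:7][N:2]1O>>C=[C:8]1C[CH:1]1/[CH:7]=[N:2]/O`. On the left stands a five-membered ring. N2 carries a hydroxyl group and is bonded to C7 and C8, C7 is double-bonded to C1, C1 reaches C8 through a ring methylene, and C8 carries an exocyclic methylene. On the right, a three-membered ring holds C8, C1 and that ring methylene. The exocyclic methylene stays on C8, and C1 bears an arm in which C7 is double-bonded to N2, with the hydroxyl group still on N2. So C8-C1 forms, N2-C8 breaks, N2-C7 rises to a double bond and C7-C1 drops to a single bond.

The forecaster pictured C8 as a reluctant migrating group. It reasoned that a suprafacial shift of this kind should be disfavoured as a concerted event, and that both partial bonds should be long at the transition state. The forecaster expected the product to lie above the reactant, which should push the transition state toward the product side and raise the barrier. It argued that a carbon moving from nitrogen to carbon with no good stabilising substituent would pay for that in activation. The forecaster expected C8-C1 to be somewhat shorter than N2-C8 at the transition state, since bond formation should have progressed further in an uphill step. The forecaster guessed a value for the barrier and for each of the two lengths. The forecaster concluded that the transition state would be late.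

Now we go to the calculation, where energies are given in electronic energy at ωB97M-V/def2-TZVP//B3LYP-D3(BJ)/def2-SVP in the gas phase, unless something else is named, and a barrier is counted from the minimum at the reactant end of the path. The path has a single stage. The climb comes out as a 76.9 kcal/mol barrier in electronic energy above the minimum at the reactant end of the path at ωB97M-V/def2-TZVP//B3LYP-D3(BJ)/def2-SVP in the gas phase. The blind forecast of 45.0 kcal/mol for the barrier in electronic energy above the minimum at the reactant end of the path at ωB97M-V/def2-TZVP//B3LYP-D3(BJ)/def2-SVP in the gas phase came out 31.9 kcal/mol too low. Next to it on the board goes a reaction energy in electronic energy between the minima at the two ends of the path at ωB97M-V/def2-TZVP//B3LYP-D3(BJ)/def2-SVP in the gas phase that comes to 21.7 kcal/mol.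

We begin the geometry at the pair C8 and C1. The path carries C8-C1 at 1.47 Å at the product end of the path and C8-C1 at 2.04 Å at the transition state. The forecast of 2.05 Å for C8-C1 came out 0.01 Å too long, which counts as a hit. Now the pair N2 and C8. Here we write N2-C8 at 1.41 Å at the reactant end of the path and N2-C8 at 2.23 Å at the transition state. The forecast of 2.15 Å for N2-C8 came out 0.08 Å too short, which counts as a hit.

What does the electronic structure look like at the saddle point? For this, the bond orders are of Wiberg's kind, in the IAO basis and the charges are IAO charges, at B3LYP-D3(BJ)/def2-SVP. The nitrogen shows N2 with a charge of -0.02 e at the reactant end of the path and N2 with a charge of -0.14 e at the transition state. Its old partner shows C8 with a charge of 0.11 e at the reactant end of the path and C8 with a charge of 0.10 e at the transition state. We write down a bond order of 0.46 for C8-C1 and a bond order of 0.32 for N2-C8. Beside them go a bond order of 1.56 for N2-C7 and a bond order of 1.35 for C7-C1.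

How far have the bonds come? C8-C1 stands at 47% of its change in bond order, and N2-C8 stands at 71% of its change in bond order. On average the two forming and breaking bonds stand at 59% of their change in bond order. The blind forecast that the transition state would be late does not hold: this is a central transition state.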